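Two bonds are at issue in `[O-:7][c:5]1cc(nn1/C=N/c1sc2c(c1C(=O)OCC)CCCC2)N.[CH3:1][Cl:4]>>c12sc(c(C(=O)OCC)c2CCCC1)/N=C/n1nc(c[c:5]1[O:7][CH3:1])N.[Cl-:4]`: O7-C1 forms and C1-Cl4 breaks. As drawn, the step is a displacement of halide from an alkyl halide by an aryloxide.

The substrate holds a five-membered ring with two adjacent nitrogen atoms, and one carbon of that ring bears an amino group. O7 carries the formal negative charge and is bonded to C5 of the ring. C5 has a ring nitrogen as its neighbour, and that nitrogen carries the imine chain out to the sulfur-containing ring with the ethyl ester group. In the other partner, C1 is a methyl carbon, bearing three hydrogens beside Cl4.

Several questions are open. How much distance separates O7 from C1 in the transition structure, and how much of C1-Cl4 remains there? What angle do O7, C1 and Cl4 make? Which partner gives up electrons? How high does the barrier lie?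

In the chloromethane, the calculation yields a C1-Cl4 separation of 1.80 Å at the start of the path. The saddle point shows lengths of 1.89 Å for O7-C1 and 2.38 Å for C1-Cl4 in the transition structure. Beside these stands O7-C1 at 1.46 Å at the product end of the path. At the transition state, the three reacting atoms make an angle O7-C1-Cl4 of 177° at the saddle point.

Lengths alone leave the bonding undescribed. Throughout, GFN2-xTB gave charges and Wiberg bond orders. The optimised saddle point shows a bond order of 0.46 for O7-C1 in the transition state and a bond order of 0.37 for C1-Cl4. C5-O7 is drawn as a single bond on both sides of the arrow; its computed value is a bond order of 1.30 for C5-O7.

Does charge pass between the partners? The substrate has given up charge at the saddle point, and the chloromethane has taken up charge at the transition state.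

The height of the step comes next. Both energies and geometries were produced by a neural network potential named OrbMol v2. Barriers start from the partners' complex, as gas-phase free energy (1 atm, 298 K, low modes treated after Grimme), if nothing else is said. For this displacement, the calculation finds a barrier of 21.3 kcal/mol. The path started from one starting conformer. The potential was fitted to ωB97M-V/def2-TZVPD.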